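In the reaction as drawn, `CC(=O)c1cccc(-[n:7]2[n:1][n:2][c:6](C)[n:8]2)c1>>CC(=O)c1cccc([N-:7][N+:8]#[C:6]C)c1.[N:1]#[N:2]`, a methyl group stands on C6 and a phenyl group bearing an acetyl substituent stands on N7. As drawn, from left to right, this step is a loss of dinitrogen from a 2,5-disubstituted tetrazole to a nitrile imine. The reactant is one molecule, built on a five-membered ring of four nitrogen atoms and one carbon atom, in the sequence N7, N1, N2, C6, N8, which closes back on N7. N7 is joined directly to a carbon atom of the benzene ring, and the acetyl group stands meta to that position. N1, N2 and N8 carry no substituent. N1 and N2 are neighbours in the ring: N1 is bonded to N7, and N2 is bonded to C6. N8 lies between the two substituted ring atoms, with C6 on one side and N7 on the other. Two bonds break in the step, C6-N2 and N7-N1, and the drawn structures show no bond that forms between atoms previously unconnected. These two breaking bonds are the ones that tie the N1 and N2 pair into the ring. That pair appears as the second product, dinitrogen, in which N1-N2 is drawn as a triple bond. The other product is an open chain of N7, N8 and C6, in which C6-N8 is drawn as a triple bond. In this chain N8 bears a formal positive charge, N7 bears a formal negative charge and keeps the phenyl group, and C6 keeps the methyl group. The acetyl group and the benzene ring are drawn alike on both sides of the reaction. Both barriers are electronic energies in the gas phase, counted from the minimum at the reactant end of the path, on geometries from B3LYP-D3(BJ)/def2-SVP. This step's barrier is 38.1 kcal/mol at B3LYP-D3(BJ)/def2-SVP and 34.7 kcal/mol at B3LYP-D3(BJ)/def2-TZVP: it moves by -3.4 kcal/mol. Over 40 steps of the class, computed alike, that change has a median of -3.4 kcal/mol; its middle eight tenths run from -3.6 kcal/mol to -3.3 kcal/mol: this step lies inside that span. The barrier at B3LYP-D3(BJ)/def2-SVP with the class's median added came within 0.2 kcal/mol of the barrier at B3LYP-D3(BJ)/def2-TZVP in eight of ten or more of these steps: allow for as much on a next step of the class. For this step the sum is 34.7 kcal/mol and the barrier at B3LYP-D3(BJ)/def2-TZVP 34.7 kcal/mol: 0.0 kcal/mol apart, within the allowance.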